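`CN1CCN(c2ccc(-c3nc4c([c:4]([Cl:3])n3)CCN4CCCN3CCCC3)cc2)CC1.C[S-:6]`

My two bonds are C4-S6 and C4-Cl3, in this step: `CN1CCN(c2ccc(-c3nc4c([c:4]([Cl:3])n3)CCN4CCCN3CCCC3)cc2)CC1.C[S-:6]>>CN1CCN(c2ccc(-c3nc4c([c:4]([S:6]C)n3)CCN4CCCN3CCCC3)cc2)CC1.[Cl-:3]`. C4-S6 forms. C4-Cl3 breaks. As drawn, the step is an attack by an anion on a halogen-bearing aromatic carbon.

I read the substrate now. Its core is an aromatic six-membered ring with two ring nitrogens, fused to a five-membered ring. That five-membered ring holds one nitrogen. This nitrogen carries a chain of three carbons, and the chain ends on the nitrogen of another five-membered ring. The aromatic ring also bears a phenyl ring, which carries a piperazine ring with a methyl group on it.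

Now the reacting atoms. C4 is bonded to Cl3, to a ring nitrogen and to a fusion carbon. That fusion carbon carries a methylene group of the five-membered ring. S6 is bonded to one methyl carbon.

My questions are clear. How close do C4 and S6 come at the saddle point? How much has C4-Cl3 stretched there? Which partner gives up charge? How high is the barrier? I take them in turn.

I begin with the substrate, which has a C4-Cl3 length of 1.74 Å at the reactant end. The saddle point shows C4-S6 at 2.49 Å and C4-Cl3 at 1.78 Å at the transition state. The product has C4-S6 at 1.77 Å in the path's last minimum.

How far has each bond changed? I use bond orders for that, and GFN2-xTB yielded the Wiberg bond orders and the charges. The optimised structure has a C4-S6 bond order of 0.32 at the saddle point and a C4-Cl3 bond order of 0.90.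

Charge is my next question. The methanethiolate has given up charge at the saddle point, and the substrate has taken up charge at the transition state.

That leaves the energy. OrbMol v2 (a neural network potential) provided the geometries and energies. For what remains, gas-phase electronic energy is meant, measured from the partners' complex, except where stated.

The computation shows a 14.2 kcal/mol barrier. Where does the step end? It closes with a -29.4 kcal/mol reaction energy, from one end of the path to the other, the products lying together as one complex. The path started from a single initial conformer. The potential was fitted to ωB97M-V with def2-TZVPD. The energy of the saddle point was lowered by three tenths of a kcal/mol, to agree with DFT on similar steps.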